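Right, structures on the table. One partner is `COC(=O)[N-:6][N+:2](C)=[CH2:9]`. N2 carries a methyl group and a formal plus charge. It has a double bond to C9, a methylene end. N6 sits next to N2, carries a formal minus charge and bears the methoxycarbonyl group. The other partner is `C/[CH:5]=[CH:3]\[N+](=O)[O-]`. C3 and C5 share a double bond. C3 bears the nitro group. C5 bears a methyl group.

Now the whole change as drawn: `COC(=O)[N-:6][N+:2](C)=[CH2:9].C/[CH:5]=[CH:3]\[N+](=O)[O-]>>COC(=O)[N:6]1[N:2](C)[CH2:9][C@H:5](C)[C@@H:3]1[N+](=O)[O-]`.

As drawn, from left to right, this step is a 1,3-dipolar cycloaddition of an azomethine imine to an alkene.

I read off the product side. C9 is joined to C5. N6 is joined to C3. So C9-C5 forms and N6-C3 forms: two new bonds. The ring in the drawn product has five members. C9-N2 drops to a single bond. C5-C3 drops to a single bond. In the drawn product N2 and N6 carry no formal charge. The nitro group stands on C3, beside N6. The methyl group stands on C5, beside C9. The methoxycarbonyl group stays on N6, and the methyl group on N2 stays there too. I commit to one path, the one through the endo transition state.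

What remains open is the timing of the two new bonds and the height of the climb. I fix my terms: here the level is B3LYP-D3(BJ)/def2-SVP in the gas phase, energies are told in electronic energy and a barrier is measured from the complex of the two partners, save where something else is named. One term remains: by bond order is meant the Wiberg bond order in the IAO basis.

Now I walk the path from the reactant end. Where does the transition state lie? The transition state comes at 37% of the stretch of the path in which the bonds change. I keep my eyes on C9-C5 and N6-C3 there: once 37% of the stretch of the path in which the bonds change lies behind, the electronic energy at B3LYP-D3(BJ)/def2-SVP in the gas phase has come to 7.3 kcal/mol above the complex of the two partners; C9-C5 measures 2.14 Å (bond order 0.40), N6-C3 measures 2.31 Å (0.25).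

How high is that barrier? The calculation gives a 7.3 kcal/mol barrier at B3LYP-D3(BJ)/def2-SVP in the gas phase, in electronic energy, above the complex of the two partners. Beside it I place a 10.9 kcal/mol barrier at ωB97M-V/def2-TZVP//B3LYP-D3(BJ)/def2-SVP in the gas phase, in electronic energy, above the complex of the two partners.

How far have the two forming bonds come at that point? The two forming bonds have made 31% of their change in bond order at the transition state, on average: by that measure (under 40% early, over 60% late) it is early; where it lies on the way, in per cent of the stretch, is another measure.

Do C9-C5 and N6-C3 change together or one after the other? Along the path N6-C3 lags behind C9-C5. I pin that down bond by bond: C9-C5 reaches half of its change at 42% of the stretch of the path in which the bonds change, and N6-C3 reaches half of its change at 66% of that stretch. The path runs in one stage.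

I return to C9-C5 and N6-C3: once 97% of the stretch of the path in which the bonds change lies behind, the electronic energy at B3LYP-D3(BJ)/def2-SVP in the gas phase has come to 26.5 kcal/mol below the complex of the two partners; C9-C5 measures 1.57 Å (bond order 0.95), N6-C3 measures 1.56 Å (0.92).

The point at 97% of that stretch is not the path's end: its energy stands 15.2 kcal/mol above the minimum at the product end of the path. The step comes out with a -41.7 kcal/mol reaction energy at B3LYP-D3(BJ)/def2-SVP in the gas phase, in electronic energy, between the minima at the two ends of the path.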